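`CCO/[CH:4]=[CH:9]/[CH2:2][B:7]1OCCO1`

Let us begin with what sits on the reacting atoms. C4 carries an ethoxy group and is joined by a double bond to C9. C9 is bonded to C2, a methylene carbon, and C2 carries B7. The boron belongs to a five-membered ring, closed by two oxygens and two carbons.

We write the step out in full: `CCO/[CH:4]=[CH:9]/[CH2:2][B:7]1OCCO1>>CCO[C@H:4]([CH:9]=[CH2:2])[B:7]1OCCO1`. The step drawn here, read from left to right, is a 1,3-borotropic shift of an allylboron compound.

Now we read the two sides against each other. On the right, the boron stands on C4, on the same carbon as the ethoxy group, and C2 has become the end of a vinyl group. So B7-C4 forms and B7-C2 breaks, while C2-C9 rises to a double bond and C9-C4 drops to a single bond.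

How high is the saddle point that links these two structures? And what does each level of theory make of that same saddle point and those same minima? We need a frame for the energies. Here the level is B3LYP-D3(BJ)/def2-SVP in the gas phase, energies are told in electronic energy and a barrier is measured from the reactant at its lowest located minimum, save where something else is named. The saddle point and the minima on both sides are optimised at B3LYP-D3(BJ)/def2-SVP, and every other level here is a single point on those geometries.

For the step as we have drawn it, the calculation gives a 46.0 kcal/mol barrier above the reactant at its lowest located minimum, in electronic energy at B3LYP-D3(BJ)/def2-SVP in the gas phase. Our first single point yields a 50.3 kcal/mol barrier above the reactant at its lowest located minimum, in electronic energy at B3LYP/6-31G(d)//B3LYP-D3(BJ)/def2-SVP in the gas phase. The second brings a 44.0 kcal/mol barrier above the reactant at its lowest located minimum, in electronic energy at PBE0-D3(BJ)/def2-TZVP//B3LYP-D3(BJ)/def2-SVP in the gas phase. The third returns a 45.5 kcal/mol barrier above the reactant at its lowest located minimum, in electronic energy at ωB97M-V/def2-TZVP//B3LYP-D3(BJ)/def2-SVP in the gas phase.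

Now the product end of the path: what separates the product from the reactant? On the optimised minima themselves, the step comes with a reaction energy of 9.8 kcal/mol between the reactant and the product, each at its lowest located minimum, in electronic energy at B3LYP-D3(BJ)/def2-SVP in the gas phase. Our first single point yields a reaction energy of 10.4 kcal/mol between the reactant and the product, each at its lowest located minimum, in electronic energy at B3LYP/6-31G(d)//B3LYP-D3(BJ)/def2-SVP in the gas phase. The second brings a reaction energy of 10.3 kcal/mol between the reactant and the product, each at its lowest located minimum, in electronic energy at PBE0-D3(BJ)/def2-TZVP//B3LYP-D3(BJ)/def2-SVP in the gas phase. The third returns a reaction energy of 8.8 kcal/mol between the reactant and the product, each at its lowest located minimum, in electronic energy at ωB97M-V/def2-TZVP//B3LYP-D3(BJ)/def2-SVP in the gas phase.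

We come back to the barrier and set each single point beside the geometry's own level, in the same order. Going from B3LYP-D3(BJ)/def2-SVP to B3LYP/6-31G(d)//B3LYP-D3(BJ)/def2-SVP, in electronic energy in the gas phase, raises the barrier, counted from the reactant at its lowest located minimum, by 4.3 kcal/mol. For our second single point, going from B3LYP-D3(BJ)/def2-SVP to PBE0-D3(BJ)/def2-TZVP//B3LYP-D3(BJ)/def2-SVP, in electronic energy in the gas phase, lowers the barrier, counted from the reactant at its lowest located minimum, by 2.0 kcal/mol. And for the third, going from B3LYP-D3(BJ)/def2-SVP to ωB97M-V/def2-TZVP//B3LYP-D3(BJ)/def2-SVP, in electronic energy in the gas phase, moves the barrier, counted from the reactant at its lowest located minimum, by 0.5 kcal/mol: the two values count as about the same.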